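The reaction as drawn is `CO[C:5]([CH:9]=[CH2:7])=[CH2:8].COC(=O)[C:2]#[C:3]C(F)(F)F>>COC(=O)[C:2]1=[C:3](C(F)(F)F)[CH2:7][CH:9]=[C:5](OC)[CH2:8]1`. A methoxy group sits on C5, and a double bond ties C5 to the methylene end C8; C9 joins C5 to the other methylene end, C7. In the second molecule, the ester group sits on C2 and the trifluoromethyl group on C3, at the two ends of a drawn triple bond.

Which bonds change? Two bonds form, C7-C3 and C8-C2, and a six-membered ring closes. C7-C9 and C5-C8 drop to single bonds, C9-C5 rises to a double bond, and C3-C2 is drawn double in the product. At the saddle point the reacting atoms form a ring of six atoms. As drawn, from left to right, this step is a Diels-Alder reaction with an alkyne as the dienophile. Turning an acyl group about its bond to the alkyne carbon can give more than one saddle point, and only one of them is given here, so its barrier is not shown to be the lowest; in a check of twelve reactions of ester and ketone alkynes (b3lyp-d3bj with def2-svp, three starts each, one group turned) two or three were found, the next about as high as the lowest on ten.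

Where do the energies come from? The saddle point and the minima on both sides were optimised at B3LYP-D3(BJ)/def2-SVP, and each other level below is a single point on those geometries. How high is the barrier there, and what is the energy of the whole step? Unless something else is named, an energy here is an electronic energy at B3LYP-D3(BJ)/def2-SVP in the gas phase and a barrier is counted from the separated molecules. The calculation gives a 7.7 kcal/mol barrier in electronic energy above the separated molecules at B3LYP-D3(BJ)/def2-SVP in the gas phase. For the whole step, it has a -74.8 kcal/mol reaction energy in electronic energy between the separate, relaxed molecules of the two sides at B3LYP-D3(BJ)/def2-SVP in the gas phase.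

What does B3LYP-D3(BJ)/def2-TZVP make of the same geometries? On those geometries, the calculation arrives at an 11.2 kcal/mol barrier in electronic energy above the separated molecules at B3LYP-D3(BJ)/def2-TZVP//B3LYP-D3(BJ)/def2-SVP in the gas phase. For the whole step, it brings a -65.6 kcal/mol reaction energy in electronic energy between the separate, relaxed molecules of the two sides at B3LYP-D3(BJ)/def2-TZVP//B3LYP-D3(BJ)/def2-SVP in the gas phase. Going from B3LYP-D3(BJ)/def2-SVP to B3LYP-D3(BJ)/def2-TZVP//B3LYP-D3(BJ)/def2-SVP, in electronic energy in the gas phase, raises the barrier, counted from the separated molecules, by 3.5 kcal/mol.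

What of a different functional, taken first as M06-2X/6-31G(d)? On those geometries, it yields a 10.9 kcal/mol barrier in electronic energy above the separated molecules at M06-2X/6-31G(d)//B3LYP-D3(BJ)/def2-SVP in the gas phase. Beside that barrier stands a -78.4 kcal/mol reaction energy in electronic energy between the separate, relaxed molecules of the two sides at M06-2X/6-31G(d)//B3LYP-D3(BJ)/def2-SVP in the gas phase. Going from B3LYP-D3(BJ)/def2-SVP to M06-2X/6-31G(d)//B3LYP-D3(BJ)/def2-SVP, in electronic energy in the gas phase, raises the barrier, counted from the separated molecules, by 3.2 kcal/mol.

And with the basis set changed, as M06-2X/def2-TZVP? On the same geometries, it yields a 14.2 kcal/mol barrier in electronic energy above the separated molecules at M06-2X/def2-TZVP//B3LYP-D3(BJ)/def2-SVP in the gas phase. The whole step comes out as a -71.0 kcal/mol reaction energy in electronic energy between the separate, relaxed molecules of the two sides at M06-2X/def2-TZVP//B3LYP-D3(BJ)/def2-SVP in the gas phase. Going from B3LYP-D3(BJ)/def2-SVP to M06-2X/def2-TZVP//B3LYP-D3(BJ)/def2-SVP, in electronic energy in the gas phase, raises the barrier, counted from the separated molecules, by 6.5 kcal/mol.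

One functional remains: what does ωB97X-D/6-311+G(d,p) give? On the same geometries, it has a 13.8 kcal/mol barrier in electronic energy above the separated molecules at ωB97X-D/6-311+G(d,p)//B3LYP-D3(BJ)/def2-SVP in the gas phase. Its figure for the whole step is a -74.1 kcal/mol reaction energy in electronic energy between the separate, relaxed molecules of the two sides at ωB97X-D/6-311+G(d,p)//B3LYP-D3(BJ)/def2-SVP in the gas phase. Going from B3LYP-D3(BJ)/def2-SVP to ωB97X-D/6-311+G(d,p)//B3LYP-D3(BJ)/def2-SVP, in electronic energy in the gas phase, raises the barrier, counted from the separated molecules, by 6.1 kcal/mol.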